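Start with the groups that sit on the reacting atoms in this reaction: `CC[C:6]#[N+:1][O-:8].C[C:7](F)=[CH2:3]>>CC[C:6]1=[N:1][O:8][C@:7](C)(F)[CH2:3]1`. The step drawn here, read from left to right, is a 1,3-dipolar cycloaddition of a nitrile oxide to an alkene. What do you have on the left? One molecule, `CC[C:6]#[N+:1][O-:8]`, has an ethyl group on C6, and that group is the one substituent C6 carries. C6 is joined by a triple bond to N1, which bears a formal positive charge, and N1 is joined to O8, which bears a formal negative charge. The other molecule, `[CH2:3]=[C:7](C)F`, is an alkene with a double bond between C3 and C7. C7 bears a methyl group and a fluorine atom, while C3 is a methylene end, with two hydrogens and no other substituent.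

Which atoms meet? Follow the labels. C6 bonds to the methylene end, so C6-C3 forms. O8 bonds to the carbon with the methyl group and the fluorine, so O8-C7 forms. That makes two new bonds, and each joins one molecule to the other. What becomes of the multiple bonds? C6-N1, triple as drawn on the left, is a double bond on the right, and C3-C7 drops to a single bond. And the formal charges? You find none on the right: N1 and O8 are neutral as drawn.

What is new in the product, `CC[C:6]1=[N:1][O:8][C@:7](C)(F)[CH2:3]1`? It holds a five-membered ring of C6, N1, O8, C7 and C3. C6 keeps its ethyl group, C3 is a ring methylene, and C7 now bears four different substituents, drawn with one configuration at that centre.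

Counted from the separated molecules: electronic energies, gas phase, geometries from B3LYP-D3(BJ)/def2-SVP throughout. -5.8 kcal/mol: by so much this step's barrier moves from B3LYP/def2-SVP, 16.0 kcal/mol, to B3LYP-D3(BJ)/def2-SVP, 10.2 kcal/mol. Its class, 1,455 steps computed alike, has a median of -7.7 kcal/mol for that change, with eight of ten from -9.1 kcal/mol to -6.3 kcal/mol: this step lies over the upper end of that span. Add the class's median to a barrier at B3LYP/def2-SVP: in eight of ten or more of these steps the sum lay within 1.4 kcal/mol of the barrier at B3LYP-D3(BJ)/def2-SVP; on a next step of the class allow for as much. For this step the sum did not come within the allowance: 8.3 kcal/mol, 1.9 kcal/mol from its barrier at B3LYP-D3(BJ)/def2-SVP; without the median added the miss is 5.8 kcal/mol; this step is itself among the 1,455 steps counted.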